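`CC(C)/[CH:6]=[S+:8]/[O-:3].c1ccc([C:7]#[CH:5])nc1>>CC(C)[C@H:6]1[S:8][O:3][C:7](c2ccccn2)=[CH:5]1`

`CC(C)/[CH:6]=[S+:8]/[O-:3].CC(C)(C)[C:7]#[CH:5]>>CC(C)[C@H:6]1[S:8][O:3][C:7](C(C)(C)C)=[CH:5]1`

One class holds both reactions shown: taken from left to right as drawn, either one is a 1,3-dipolar cycloaddition of a sulfine (a thiocarbonyl oxide) to an alkyne.

The 2-pyridyl member and the tert-butyl member have one and the same sulfine on the left-hand side, `CC(C)/[CH:6]=[S+:8]/[O-:3]`: C6 carries an isopropyl group and a hydrogen and is doubly bonded to S8, S8 bears a formal positive charge, and O3, singly bonded to S8, bears a formal negative charge. Beside the sulfine stands a terminal alkyne, whose triple bond joins C7 to C5, with a hydrogen on C5. The right-hand side of each reaction is one neutral molecule containing a ring of five atoms: C6, S8, O3, C7 and C5. Two bonds form, C6-C5 and O3-C7. C6-S8 drops to a single bond, and C5-C7 is a double bond in the ring. The formal charges on S8 and O3 are gone. The one group that differs is the substituent on C7: a 2-pyridyl ring in the 2-pyridyl member, a tert-butyl group in the tert-butyl member. On each side it stands directly on C7, an atom whose bonds change: an end of the triple bond on the left-hand side, the ring carbon bonded to O3 on the right-hand side.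

The four reaction energies are computed at B3LYP-D3(BJ)/def2-SVP for the gas phase; both reaction energies are defined alike: the difference between the separate, relaxed molecules of the two sides, with the left-hand side subtracted; two reaction energies within 1.0 kcal/mol of each other are too close to call; otherwise the more negative one is named as the lower; neither kind of energy has structures of its own: structures and harmonic frequencies are those of B3LYP-D3(BJ)/def2-SVP; in the free energies the temperature is 298.15 K and each molecule is an ideal gas at 1 atm; both reactions join two molecules into one; the entropy lost with the free motion of two molecules enters only the free energy, with a plus sign.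

The 2-pyridyl member's reaction energy in electronic energy amounts to -70.8 kcal/mol, the tert-butyl member's to -68.4 kcal/mol; the 2-pyridyl member's reaction energy is the lower of the two, by 2.4 kcal/mol.

In free energy, -52.8 kcal/mol is computed as the reaction energy of the 2-pyridyl member, -50.8 kcal/mol as that of the tert-butyl member: a difference of 2.0 kcal/mol, and the 2-pyridyl member lies lower.

On paper, the tert-butyl member's reaction forwards and the 2-pyridyl member's backwards add up to an exchange, whose energy is the tert-butyl member's reaction energy less the 2-pyridyl member's.

The shifts from electronic energy to free energy are +18.0 kcal/mol (the 2-pyridyl member) and +17.6 kcal/mol (the tert-butyl member): the difference goes from +2.4 kcal/mol to +2.0 kcal/mol, a change of 0.4 kcal/mol.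

For 566 pairs from 461 reactions of the class, a pair's difference changes by a median of 0.6 kcal/mol, against 17.2 kcal/mol for a reaction energy alone, both as sizes; in eight pairs out of ten the change is 1.0 kcal/mol or less; 435 pairs can be ranked in electronic energy, and in free energy the ranking is unchanged in 403, reversed in none and lost, as too close, in 32; this pair was itself counted.

Given a further pair from this class, the difference in electronic energy serves as the estimate in free energy, to within 1.0 kcal/mol eight times out of ten; the lower member stays the lower in 403 of 435 pairs that can be ranked; single reaction energies are shifted at least twice as much, 17.2 kcal/mol against 0.6 kcal/mol in the median; whether the harmonic treatment is right in itself, these counts do not say.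

Carried over unchanged, this pair's difference would be off by 0.4 kcal/mol, within the 1.0 kcal/mol allowed; the ranking is the same both times: the 2-pyridyl member lies lower in electronic energy and in free energy.

How often such an estimate holds was counted on some computed cases of the class; for further cases it may hold less often.

Oxidised sulfur needs a larger basis than def2-SVP. On the same geometries the more reliable ωB97M-V/def2-TZVP gives electronic reaction energies of -57.3 kcal/mol for the 2-pyridyl member and -55.2 kcal/mol for the tert-butyl member.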